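`c1ccc(-[c:6]2nc[cH:8][n:5][n:9]2)cc1.COC[C:1]#[CH:2]`

Notes for later, straight off the drawing. C6 carries the phenyl group and has N9 as a ring neighbour; C8, with one hydrogen, has N5 as a ring neighbour. On the alkyne, C1 carries the methoxymethyl group and C2 is the end carbon with one hydrogen. The whole step as drawn: `c1ccc(-[c:6]2nc[cH:8][n:5][n:9]2)cc1.COC[C:1]#[CH:2]>>COC[c:1]1[c:6](-c2ccccc2)nc[cH:8][cH:2]1.[N:5]#[N:9]`. As drawn, from left to right, this step is a Diels-Alder reaction of a triazine or pyridazine with an alkyne in which dinitrogen leaves in the same kinetic step. From the saddle point the path followed at this level leads down to the aromatic ring and dinitrogen and passes the bicyclic adduct's geometry without stopping at a minimum.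

The left side holds two molecules. `c1ccc(-[c:6]2nc[cH:8][n:5][n:9]2)cc1` is the triazine, a six-membered ring of three carbons and three nitrogens, running from C6 through an unlabelled nitrogen and an unlabelled carbon to C8, N5, N9 and back to C6. `[CH:2]#[C:1]COC` is the alkyne, a methyl ether whose chain runs from the oxygen through one methylene carbon to the triple bond between C1 and C2. The right side holds `COCc1cccnc1-c1ccccc1`, a pyridine with one ring nitrogen, and `N#N`, dinitrogen.

Two bonds form, C6-C1 and C8-C2. Two break, C6-N9 and N5-C8. N9 and N5 leave the six-membered ring as the dinitrogen molecule: N9-N5, a ring bond of the triazine, is its triple bond. The pyridine ring is built from C6, the unlabelled nitrogen, the unlabelled carbon and C8 of the triazine, with C1 and C2 of the alkyne. C1-C2, the triple bond of the alkyne, is a ring bond of the pyridine. In the pyridine the phenyl group on C6 and the methoxymethyl group on C1 stand on neighbouring ring carbons, and C2 with its hydrogen is bonded to C8.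

The two levels differ in how the energy is computed, not in the structures: the geometries are those of B3LYP-D3(BJ)/def2-SVP; a reaction energy is the difference between the separate, relaxed molecules of the two sides; the comparison is of electronic energies in the gas phase. This step's reaction energy is -91.2 kcal/mol at B3LYP/def2-SVP and -96.5 kcal/mol at B3LYP-D3(BJ)/def2-SVP; the shift is -5.3 kcal/mol. In this class, with 156 steps counted, the shift has its median at -3.9 kcal/mol; -5.6 kcal/mol to -2.8 kcal/mol holds eight of ten; among those counted, this step lies inside that span. For a further step of this class, the reaction energy at B3LYP-D3(BJ)/def2-SVP is estimated as the one at B3LYP/def2-SVP less 3.9 kcal/mol, with a margin of 1.7 kcal/mol (how far that span reaches from its median); the margin tells how well the one level can stand in for the other in this class, not how accurate either is. On this step: -91.2 kcal/mol less 3.9 kcal/mol gives -95.1 kcal/mol, where B3LYP-D3(BJ)/def2-SVP gives -96.5 kcal/mol, a gap of 1.4 kcal/mol, inside the margin.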